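In `[N-:7]=[N+:3]=[O:2].Cc1ccc([C:9]#[C:5]C)cc1>>Cc1ccc(-[c:9]2[o:2][n:3][n:7][c:5]2C)cc1`, the bonds to be made are O2-C9 and N7-C5. As drawn, from left to right, this step is a 1,3-dipolar cycloaddition of nitrous oxide to an alkyne.

Nitrous oxide, `[N-:7]=[N+:3]=[O:2]`, is a chain of three atoms, N7, N3 and O2, drawn with two double bonds, a negative charge on the end atom N7 and a positive charge on the middle atom N3. The alkyne, `C[C:5]#[C:9]c1ccc(C)cc1`, has its triple bond between C9 and C5. C9 carries a benzene ring with a methyl group para to the triple bond, and C5 carries a methyl group of its own. Neither alkyne carbon bears a hydrogen. Nothing has to be broken outright: every atom keeps the partners it starts with. The product, `Cc1ccc(-[c:9]2[o:2][n:3][n:7][c:5]2C)cc1`, is a five-membered ring that runs C9, O2, N3, N7, C5 and back to C9. C9-C5, drawn triple in the alkyne, is a ring bond in the product, and O2-N3 and N3-N7, drawn double in nitrous oxide, are ring bonds there as well.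

The geometries are those optimised in the gas phase, and a solvent model enters by single-point energies on them; barriers are heights above the separated molecules; the level is B3LYP-D3(BJ)/def2-SVP throughout, and the kind of energy is electronic. From a conductor-like polarizable continuum model of acetonitrile to the SMD (solvation model based on density) continuum model of acetonitrile this step's barrier goes from 26.1 kcal/mol to 25.5 kcal/mol: the change of model shifts the barrier by -0.6 kcal/mol. Looking at all 99 counted steps of this class, the median shift of the barrier is -1.1 kcal/mol; eight of ten lie between -1.2 kcal/mol and -0.7 kcal/mol; this step is one of the counted; it lies above that span. Should a further step of the class come up, the class's rule gives that step's barrier in the SMD model of acetonitrile as the one in the conductor-like model of acetonitrile less 1.1 kcal/mol, the margin being 0.4 kcal/mol, the span's greatest distance from the median; the margin is as wide as the shift scatters in the class and says nothing of a model's accuracy. With this step's own numbers the rule reads 26.1 kcal/mol less 1.1 kcal/mol, or 25.0 kcal/mol; the calculation in the SMD model of acetonitrile gives 25.5 kcal/mol, so that 0.5 kcal/mol lies between the two, outside the margin; with nothing taken off the gap would be 0.6 kcal/mol.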